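Two bonds have to be made in `[CH:8]#[N+:6][NH-:3].Fc1cc(F)cc(C[C:7]#[CH:4])c1>>Fc1cc(F)cc(C[c:7]2[cH:8][n:6][nH:3][cH:4]2)c1`: C8-C7 and N3-C4. No sigma bond between heavy atoms is drawn as breaking, yet the drawing asks for a reorganisation of what is already there. C7-C4 and C8-N6 are triple bonds in the reactants, and both stand as ring bonds in the product. The three-atom partner `[CH:8]#[N+:6][NH-:3]` is a chain of C8, N6 and N3, with a positive formal charge on N6 and a negative one on N3, while C8 and N3 each carry one hydrogen. The second partner, `[CH:4]#[C:7]Cc1cc(F)cc(F)c1`, has a terminal alkyne: C4 carries a hydrogen, and C7 carries a methylene group joined to a benzene ring with two fluorine atoms. In the product `Fc1cc(F)cc(C[c:7]2[cH:8][n:6][nH:3][cH:4]2)c1` these atoms close a ring of five, and C7, with its methylene group, stands between C8 and C4.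

The step drawn here, read from left to right, is a 1,3-dipolar cycloaddition of a nitrile imine to an alkyne.

The saddle point and the minima on both sides were optimised at B3LYP-D3(BJ)/def2-SVP, and at the saddle point the reacting atoms form a ring of five atoms. Every other level discussed here is a single point on those geometries. Three questions are open. How high is the saddle point above the separated molecules? How much energy lies between the two sides of the equation? And how far do these two numbers differ from one level to another?

In what comes next, energies are given in electronic energy at B3LYP-D3(BJ)/def2-SVP in the gas phase and a barrier is counted from the separated molecules, unless something else is named. For the geometry's own level, the calculation gives a 5.8 kcal/mol barrier at B3LYP-D3(BJ)/def2-SVP in the gas phase, in electronic energy, above the separated molecules. Between the two sides of the step stands a -109.3 kcal/mol reaction energy at B3LYP-D3(BJ)/def2-SVP in the gas phase, in electronic energy, between the separate, relaxed molecules of the two sides.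

The next level keeps the method of the optimisation and exchanges the basis set. Here the step has a 7.9 kcal/mol barrier at B3LYP-D3(BJ)/def2-TZVP//B3LYP-D3(BJ)/def2-SVP in the gas phase, in electronic energy, above the separated molecules. Its two sides are separated by a -101.3 kcal/mol reaction energy at B3LYP-D3(BJ)/def2-TZVP//B3LYP-D3(BJ)/def2-SVP in the gas phase, in electronic energy, between the separate, relaxed molecules of the two sides. From B3LYP-D3(BJ)/def2-SVP to B3LYP-D3(BJ)/def2-TZVP//B3LYP-D3(BJ)/def2-SVP the barrier, counted from the separated molecules, rises by 2.1 kcal/mol; both barriers are in electronic energy in the gas phase.

The remaining level exchanges the basis set as well as the method, so its name differs from the optimisation level in both parts. On this reading the step has a 10.4 kcal/mol barrier at B3LYP/6-31G(d)//B3LYP-D3(BJ)/def2-SVP in the gas phase, in electronic energy, above the separated molecules. For the two sides, the figure is a -105.0 kcal/mol reaction energy at B3LYP/6-31G(d)//B3LYP-D3(BJ)/def2-SVP in the gas phase, in electronic energy, between the separate, relaxed molecules of the two sides. From B3LYP-D3(BJ)/def2-SVP to B3LYP/6-31G(d)//B3LYP-D3(BJ)/def2-SVP the barrier, counted from the separated molecules, rises by 4.6 kcal/mol; both barriers are in electronic energy in the gas phase.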